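`C1CCC([C@@H:2]([CH:4]=[CH2:9])[S:5][C:1]#[N:8])C1>>C1CCC(/[CH:2]=[CH:4]/[CH2:9][N:8]=[C:1]=[S:5])C1`

`Clc1ccccc1[C@H:2]([CH:4]=[CH2:9])[S:5][C:1]#[N:8]>>Clc1ccccc1/[CH:2]=[CH:4]/[CH2:9][N:8]=[C:1]=[S:5]`

The two reactions shown share their class: either one, taken from left to right as drawn, is a [3,3]-sigmatropic rearrangement of an allylic cyanate or thiocyanate to an isocyanate or isothiocyanate.

The same atoms carry the change in both reactions: the carbons C2, C4 and C9 of the allylic chain, and S5, C1 and N8 of the thiocyanate unit. On the left-hand side of each reaction stands the allylic thiocyanate, its sulfur S5 attached to C2 and its vinyl group made up of C4 and C9. On the right-hand side stands the allylic isothiocyanate. Both reactions have the same bond changes. N8-C9 forms and S5-C2 breaks. C1-S5 rises to a double bond, C2-C4 rises to a double bond, and C4-C9 drops to a single bond. N8-C1, triple on the left, is double on the right. The one group that is changed is the group on C2. The cyclopentyl member has a saturated ring of five carbons there; the 2-chlorophenyl member has a benzene ring with chlorine on the ring carbon next to the point of attachment. On both sides of each reaction this group is attached directly to C2, an atom whose bonds change. On the right-hand side, C2 stands at the opposite end of the chain from N8.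

The level B3LYP-D3(BJ)/def2-SVP and electronic energy are common to the four reaction energies; structures are not part of the comparison: reactants and products are the gas-phase ones in both media; a reaction energy is, for both members, the difference between the reactant and the product, each at its lowest located minimum, left-hand side subtracted from right-hand side; lower means more negative or less positive, and a lower member is named only where the two differ by more than 1.0 kcal/mol.

Taken in the gas phase, the reaction energy is -12.3 kcal/mol in the cyclopentyl member's case and -15.8 kcal/mol in the 2-chlorophenyl member's; the 2-chlorophenyl member's reaction energy is the lower of the two, by 3.5 kcal/mol.

In a conductor-like polarizable continuum model of acetonitrile, -10.1 kcal/mol is computed as the reaction energy of the cyclopentyl member, -14.8 kcal/mol as that of the 2-chlorophenyl member; the difference comes to 4.7 kcal/mol, and the lower value belongs to the 2-chlorophenyl member.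

The difference, the 2-chlorophenyl member's reaction energy less the cyclopentyl member's, is what a formal exchange would cost or give: the 2-chlorophenyl member's reaction forwards together with the cyclopentyl member's backwards.

The cyclopentyl member's reaction energy shifts by +2.2 kcal/mol between the gas phase and the conductor-like model of acetonitrile; the 2-chlorophenyl member's shifts by +1.0 kcal/mol; the difference was -3.5 kcal/mol and becomes -4.7 kcal/mol: a change of 1.2 kcal/mol.

In this class, where 205 pairs of 147 reactions are counted, the median sizes are 2.8 kcal/mol for the shift of a reaction energy and 0.5 kcal/mol for the change of a difference; in eight pairs out of ten the change stays at 1.0 kcal/mol or less; a lower member is named in the gas phase in 151 pairs; in the conductor-like model of acetonitrile that member stays lower in 136, gives way in none, and the call is too close in 15; this pair is part of that count.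

For one more pair from the class, estimate the difference in the conductor-like model of acetonitrile by the one in the gas phase; eight times out of ten the two lie within 1.0 kcal/mol; the lower member stays the lower in 136 of 151 pairs that can be ranked; the 0.5 kcal/mol of a difference compares with 2.8 kcal/mol for a reaction energy on its own: at least double; the accuracy of the continuum model is not what these counts test.

For this pair the rule is off by 1.2 kcal/mol, a miss outside the 1.0 kcal/mol that covers eight pairs in ten; in the gas phase as in the conductor-like model of acetonitrile, the lower reaction energy belongs to the 2-chlorophenyl member.

How often such an estimate holds was counted on some computed cases of the class; for further cases it may hold less often.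

The gas-phase reaction energies are better taken from ωB97M-V/def2-TZVP, which on the same geometries gives -4.4 kcal/mol for the cyclopentyl member and -6.8 kcal/mol for the 2-chlorophenyl member.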